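Bonds first, so we write the step on the board: `Cc1ccc([N+:7](=[CH2:5])[C-:6](C#N)[C:1](C)=[O:9])cc1>>Cc1ccc([N:7]2[CH2:5][O:9][C:1](C)=[C:6]2C#N)cc1`. The bond we have to make is C5-O9, from the methylene carbon C5 to the acyl oxygen O9. Nothing is drawn as broken outright. In the same step, N7-C5 drops to a single bond, C1-O9 drops to a single bond, and C6-C1 rises to a double bond. The formal charges on N7 and C6 are gone on the right, where N7, C5, O9, C1 and C6 make up a five-membered ring. C6 carries the cyano group and C1 the methyl group.

The step drawn here, read from left to right, is a ring closure of an acyl azomethine ylide to a 4-oxazoline.

We optimise the saddle point and the minima on both sides at B3LYP-D3(BJ)/def2-SVP, and every other level we try is a single point on those structures. Two questions go on the board. How high is the saddle point above the reactant? And how far do the barrier and the reaction energy differ from level to level?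

Energies are given in electronic energy at B3LYP-D3(BJ)/def2-SVP in the gas phase and a barrier is counted from the reactant at its lowest located minimum, unless something else is named. Closing the ring costs a barrier of 6.6 kcal/mol in electronic energy above the reactant at its lowest located minimum at B3LYP-D3(BJ)/def2-SVP in the gas phase. Across the whole step we write a -7.2 kcal/mol reaction energy in electronic energy between the reactant and the product, each at its lowest located minimum at B3LYP-D3(BJ)/def2-SVP in the gas phase.

Now we take the other levels one at a time. We start by taking the dispersion term away, which puts us at B3LYP/def2-SVP. Its single point returns a barrier of 6.4 kcal/mol in electronic energy above the reactant at its lowest located minimum at B3LYP/def2-SVP//B3LYP-D3(BJ)/def2-SVP in the gas phase. For the whole step we note a -8.3 kcal/mol reaction energy in electronic energy between the reactant and the product, each at its lowest located minimum at B3LYP/def2-SVP//B3LYP-D3(BJ)/def2-SVP in the gas phase. At B3LYP-D3(BJ)/def2-SVP, in electronic energy, the D3(BJ) dispersion term moves the barrier, counted from the reactant at its lowest located minimum, by 0.2 kcal/mol: the two values count as about the same.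

Next we write up PBE0-D3(BJ)/def2-SVP, which carries the dispersion term and the same basis set. For the ring closure we now have a barrier of 5.2 kcal/mol in electronic energy above the reactant at its lowest located minimum at PBE0-D3(BJ)/def2-SVP//B3LYP-D3(BJ)/def2-SVP in the gas phase. The step as a whole comes to a -12.0 kcal/mol reaction energy in electronic energy between the reactant and the product, each at its lowest located minimum at PBE0-D3(BJ)/def2-SVP//B3LYP-D3(BJ)/def2-SVP in the gas phase. Against the first column on our board, from B3LYP-D3(BJ)/def2-SVP to PBE0-D3(BJ)/def2-SVP//B3LYP-D3(BJ)/def2-SVP the barrier, counted from the reactant at its lowest located minimum, falls by 1.4 kcal/mol; both barriers are in electronic energy in the gas phase.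

Then we turn to another functional and another basis set, M06-2X/6-31G(d). Here the ring closure costs a barrier of 7.0 kcal/mol in electronic energy above the reactant at its lowest located minimum at M06-2X/6-31G(d)//B3LYP-D3(BJ)/def2-SVP in the gas phase. Beside it we put a -12.9 kcal/mol reaction energy in electronic energy between the reactant and the product, each at its lowest located minimum at M06-2X/6-31G(d)//B3LYP-D3(BJ)/def2-SVP in the gas phase. Once again we set this beside the first column: from B3LYP-D3(BJ)/def2-SVP to M06-2X/6-31G(d)//B3LYP-D3(BJ)/def2-SVP the barrier, counted from the reactant at its lowest located minimum, moves by 0.4 kcal/mol: the two values count as about the same; both barriers are in electronic energy in the gas phase.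

One column remains. The calculation has a barrier of 6.2 kcal/mol in electronic energy above the reactant at its lowest located minimum at ωB97X-D/def2-TZVP//B3LYP-D3(BJ)/def2-SVP in the gas phase. For the two ends of the step we enter a -11.0 kcal/mol reaction energy in electronic energy between the reactant and the product, each at its lowest located minimum at ωB97X-D/def2-TZVP//B3LYP-D3(BJ)/def2-SVP in the gas phase. To close the board, from B3LYP-D3(BJ)/def2-SVP to ωB97X-D/def2-TZVP//B3LYP-D3(BJ)/def2-SVP the barrier, counted from the reactant at its lowest located minimum, moves by 0.4 kcal/mol: the two values count as about the same; both barriers are in electronic energy in the gas phase.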